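Bonds to make and break in `C[C:3](=[O:2])[C:6](c1ncco1)=[C:5]=[O:8].[CH2:9]=[O:7]>>C[C:3]1=[C:6](c2ncco2)[C:5](=[O:8])[O:7][CH2:9][O:2]1`: O2-C9 and C5-O7 are the two new bonds, and no pair of atoms comes fully apart. As drawn, from left to right, this step is a [4+2] cycloaddition of an alpha-oxoketene with a carbonyl compound to a 1,3-dioxin-4-one.

Left side, two molecules. `C[C:3](=[O:2])[C:6](=[C:5]=[O:8])c1ncco1` is the alpha-oxoketene: C3 is a ketone carbon with a double bond to O2 and a methyl group, C6 is the middle carbon, and C5 is the ketene end, double-bonded to both C6 and O8. C6 also carries an oxazole ring, attached through the ring carbon between its nitrogen and oxygen. `[CH2:9]=[O:7]` is formaldehyde, with C9 as its carbon and O7 as its oxygen. Right side, one molecule: `C[C:3]1=[C:6](c2ncco2)[C:5](=[O:8])[O:7][CH2:9][O:2]1`, with a six-membered ring running C3, C6, C5, O7, C9, O2. O2-C3 drops to a single bond, C9-O7 drops to a single bond, C6-C5 drops to a single bond, and C3-C6 rises to a double bond. C9 is now a methylene between O2 and O7, and C5 is a ring carbonyl carbon with O8 outside the ring.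

The energies are electronic, in the gas phase; the two levels differ in how the energy is computed, not in the structures: the geometries are those of B3LYP-D3(BJ)/def2-SVP; a reaction energy is the difference between the separate, relaxed molecules of the two sides. From M06-2X/def2-TZVP to ωB97M-V/def2-TZVP this step's reaction energy goes from -37.3 kcal/mol to -34.8 kcal/mol; that is a shift of +2.5 kcal/mol. For this class (473 counted steps), the shift has its median at +1.9 kcal/mol; +1.2 kcal/mol to +2.5 kcal/mol holds eight of ten; this step is among those counted and lies at the upper end of that span. Given a further step of the class, its reaction energy at M06-2X/def2-TZVP plus 1.9 kcal/mol stands for the one at ωB97M-V/def2-TZVP; 0.7 kcal/mol is the margin, that span's farthest reach from its median; the margin tells how well the one level can stand in for the other in this class, not how accurate either is. Applied to this step, the rule turns -37.3 kcal/mol into -35.4 kcal/mol (plus 1.9 kcal/mol), against -34.8 kcal/mol at ωB97M-V/def2-TZVP; the difference, 0.6 kcal/mol, is inside the margin.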